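From this one starting molecule I can draw both an E-alkene and a Z-alkene, so how high is the barrier on each path, and where do the two transition states differ?

Start with what the two paths share, and read it off the drawing. Both begin at the same molecule, `CC(C)(C)[C@H:8]([CH:1]=[CH2:3])[N+:7](C)(C)[O-:2]`. Here C8 carries the tert-butyl group, a hydrogen, the vinyl group made of C1 and C3, and the positively charged nitrogen N7. That nitrogen holds two methyl groups and the negatively charged oxygen O2.

Both paths also change the same bonds as drawn. C3-O2 forms and C8-N7 breaks in the same step. C3-C1 drops to a single bond, and C1-C8 rises to a double bond. The oxygen stays on N7 throughout and ends up joined to C3 as well, at the other end of the vinyl group, and neither formal charge remains.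

The paths part at the new double bond between C1 and C8, which comes out E on one path and Z on the other. The E-alkene path is drawn as `CC(C)(C)[C@H:8]([CH:1]=[CH2:3])[N+:7](C)(C)[O-:2]>>CC(C)(C)/[CH:8]=[CH:1]/[CH2:3][O:2][N:7](C)C`, and it gives `CN(C)OC/C=C/C(C)(C)C`. The Z-alkene path is drawn as `CC(C)(C)[C@H:8]([CH:1]=[CH2:3])[N+:7](C)(C)[O-:2]>>CC(C)(C)/[CH:8]=[CH:1]\[CH2:3][O:2][N:7](C)C`, and it gives `CN(C)OC/C=C\C(C)(C)C`.

That leaves three open questions. How far have C3-O2 and C8-N7 come at each transition state? How high is each barrier? And what about the two transition states goes with the lower barrier?

Now follow each path up to its saddle point. Bond orders are Wiberg bond orders in the IAO basis, at B3LYP-D3(BJ)/def2-SVP.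

Take the E-alkene path. The optimised saddle point has lengths of 2.55 Å for C3-O2 and 1.95 Å for C8-N7 at the E-alkene transition state. In terms of progress, C3-O2 has covered 11% of the way to its product bond order, and C8-N7 has covered 37% of the way to its product bond order.

Turn next to the Z-alkene path, where the optimised saddle point has lengths of 2.32 Å for C3-O2 and 2.22 Å for C8-N7 at the Z-alkene transition state. Here C3-O2 has covered 23% of the way to its product bond order, and C8-N7 has covered 59% of the way to its product bond order.

With both structures in front of us, we can come to the energies. Energies are given in electronic energy at ωB97M-V/def2-TZVP//B3LYP-D3(BJ)/def2-SVP in the gas phase and a barrier is counted from the reactant at its lowest located minimum, unless something else is named. Setting the two paths side by side, going from the E-alkene path to the Z-alkene path raises the barrier in electronic energy above the reactant at its lowest located minimum at ωB97M-V/def2-TZVP//B3LYP-D3(BJ)/def2-SVP in the gas phase by 10.8 kcal/mol, from 16.0 kcal/mol to 26.8 kcal/mol. The E-alkene path is favoured over the Z-alkene path, of the paths computed.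

Now let us see what separates the two saddle points, one question at a time. Which of the two changing bonds has moved on from the reactant the greater distance on each path? On this point, C8-N7 is further along than C3-O2 at the E-alkene transition state, and C8-N7 is further along than C3-O2 at the Z-alkene transition state. Where along its path does each saddle point stand? The calculation places them like this: the E-alkene transition state is early, and the Z-alkene transition state is central.

Next, compare the forming bond across the pair. In the two structures, C3-O2 at the Z-alkene transition state, 2.32 Å, is shorter than that bond at the E-alkene transition state, 2.55 Å. In bond order, the share of its change in bond order that C3-O2 has made at the E-alkene transition state, 11%, is smaller than that at the Z-alkene transition state, 23%.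

The breaking bond gets the same treatment. Across the pair, C8-N7 at the Z-alkene transition state, 2.22 Å, is longer than that bond at the E-alkene transition state, 1.95 Å. Its bond order tells us that the share of its change in bond order that C8-N7 has made at the E-alkene transition state, 37%, is smaller than that at the Z-alkene transition state, 59%.

Two further comparisons complete the picture. For the two products, the reaction energy in electronic energy between the reactant and the product, each at its lowest located minimum at ωB97M-V/def2-TZVP//B3LYP-D3(BJ)/def2-SVP in the gas phase on the Z-alkene path, -15.7 kcal/mol, is higher than that on the E-alkene path, -19.6 kcal/mol. At the level of the geometries themselves, the barrier in electronic energy above the reactant at its lowest located minimum at B3LYP-D3(BJ)/def2-SVP in the gas phase on the E-alkene path, 9.6 kcal/mol, is lower than that on the Z-alkene path, 16.2 kcal/mol.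

Does the barrier go along with the C3-O2 distance at the transition state here?

In this pair the lower barrier in electronic energy above the reactant at its lowest located minimum at ωB97M-V/def2-TZVP//B3LYP-D3(BJ)/def2-SVP in the gas phase goes with the longer C3-O2 distance at the transition state.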